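`C[C:1](=O)[NH:7][C@@H:3](C)[O:5]O`

Two bonds have to break and one has to form in this step. N7-C1 breaks and C3-O5 breaks, while C1-O5 forms. In the reactant `C[C:1](=O)[NH:7][C@@H:3](C)[O:5]O` the nitrogen N7 joins the acetyl carbon C1 to the carbon C3, and C3 in turn carries the hydroperoxy group through O5. The products are the imine `[H]/[N:7]=[CH:3]\C` and the peroxy acid `C[C:1](=O)[O:5]O`. As drawn, C3-N7 rises to a double bond, and the acetyl group passes from nitrogen to oxygen. The whole change reads `C[C:1](=O)[NH:7][C@@H:3](C)[O:5]O>>[H]/[N:7]=[CH:3]\C.C[C:1](=O)[O:5]O`.

The four labelled atoms C1, N7, C3 and O5 are linked in a chain in the reactant, and the new bond joins its two ends. At the saddle point the reacting atoms form a ring of four atoms.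

How high does such a saddle point lie above the reactant? How does that height read when other levels are applied to the same optimised structures? What does the dispersion term contribute to it? The case is one saddle point with the minima on both sides of it, and what comes next speaks for these structures alone. The convention comes before any energy: the level is B3LYP-D3(BJ)/def2-SVP in the gas phase and the energies are given in electronic energy, unless something else is named; a barrier is counted from the minimum at the reactant end of the path.

On the height, with the saddle point and the minima on both sides kept as optimised at B3LYP-D3(BJ)/def2-SVP, the barrier in electronic energy above the minimum at the reactant end of the path in the gas phase comes to 55.1 kcal/mol at B3LYP-D3(BJ)/def2-SVP, 55.6 kcal/mol at B3LYP/def2-SVP and 57.3 kcal/mol at ωB97M-V/def2-TZVP.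

The reaction energy is a separate matter, counted between the two end minima. At the geometry's own level the calculation yields a reaction energy in electronic energy between the minima at the two ends of the path at B3LYP-D3(BJ)/def2-SVP in the gas phase that comes to 17.4 kcal/mol. The single points on the same structures give a reaction energy in electronic energy between the minima at the two ends of the path at B3LYP/def2-SVP//B3LYP-D3(BJ)/def2-SVP in the gas phase that comes to 16.8 kcal/mol. The third entry is a reaction energy in electronic energy between the minima at the two ends of the path at ωB97M-V/def2-TZVP//B3LYP-D3(BJ)/def2-SVP in the gas phase that comes to 15.8 kcal/mol.

The differences in the barrier against the level of the geometry are taken in the same order of levels. For the dispersion correction, at B3LYP-D3(BJ)/def2-SVP, in electronic energy, the D3(BJ) dispersion term moves the barrier, counted from the minimum at the reactant end of the path, by 0.6 kcal/mol, which counts as about the same. For the remaining level, set against B3LYP-D3(BJ)/def2-SVP, ωB97M-V/def2-TZVP//B3LYP-D3(BJ)/def2-SVP raises the barrier, counted from the minimum at the reactant end of the path, by 2.2 kcal/mol, both in electronic energy in the gas phase.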